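Notes to self, ester step. Reactant end of the path, every bond still as drawn, nothing started yet: `CC(=O)[C@@H:6]([O:8][C:4](C)=[O:7])[CH2:5]c1ccccc1>>C[C:4]([OH:7])=[O:8].CC(=O)/[CH:6]=[CH:5]/c1ccccc1`. As drawn, from left to right, this step is an ester pyrolysis (syn elimination of an acid from a carboxylic or carbonic ester).

The one reactant is an acetate ester, and it pays to read it atom by atom. C4 is the acetate carbonyl carbon: it carries a methyl group, a double bond to O7 and a single bond to O8. O8 is the ester oxygen and links C4 to C6. C6 is the stereocentre of the reactant: it bears O8, one hydrogen, an acetyl group and C5. So a ketone carbonyl sits directly on C6, and none of the bonds of that ketone is on the list of changing bonds. C5 is a methylene carbon between C6 and a phenyl group, and H5 is one of its two hydrogens; the other one stays on C5 through to the product.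

Now what has to happen, read from the two sides of the arrow. H5 leaves C5 and ends up on O7: the H5-O7 bond forms and H5-C5 breaks. C6-O8 breaks as well, and the acetate unit comes off the carbon skeleton. One bond forms, two break. Three further bonds stay in place and change their order. C5-C6 rises to a double bond. O8-C4 rises to a double bond, and C4-O7 drops to a single bond. The two oxygens on C4 trade roles: O7, the carbonyl oxygen of the ester, ends as the hydroxyl oxygen of the acid, and O8, the ester oxygen, ends as its carbonyl oxygen.

At the saddle point the reacting atoms form a ring of six atoms: H5, C5, C6, O8, C4 and O7, in that order around it.

Two molecules stand at the product end: acetic acid `C[C:4](=[O:8])[OH:7]`, with the former H5 on O7, and the enone `CC(=O)/[CH:6]=[CH:5]/c1ccccc1`. In the enone, C5 and C6 each hold one hydrogen; C5 bears the phenyl group, C6 the acetyl group, and the double bond between them is drawn trans. The stereocentre at C6 is gone. The phenyl and acetyl groups come through unchanged as drawn, and the methyl group stays on C4.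

A bond's progress is the share made of its change in Wiberg bond order from end to end of the path; the energies, electronic, in the gas phase, at B3LYP-D3(BJ)/def2-SVP, count from the minimum at the reactant end of the path. This step's barrier is 42.0 kcal/mol and its reaction energy +1.6 kcal/mol. The saddle point has H5-O7 at 1.34 Å (bond order 0.34), H5-C5 at 1.29 Å (bond order 0.47) and C6-O8 at 1.95 Å (bond order 0.40). On the mean the three forming and breaking bonds have come 49% of their way at the saddle point; the 208 steps of its class computed alike show a median of 53%, eight of ten between 50% and 55%: this step lies at the lower edge of that span, within a point of its end. Up to a reaction energy of +8.8 kcal/mol, their median, these steps make up the less uphill half, with saddle points at a median of 52%; the other half at 53%: within a point of each other: in this class the two halves do not part; this step is of the less uphill half. Three classes, computed alike and ordered by their median reaction energies, each with that median and, behind it, the median of how far the bonds have come at its saddle points: 239 steps of the kind a loss of carbon dioxide from a dioxazolone to an isocyanate (the Lossen type): -46.1 kcal/mol, 45%; 49 steps of the kind a 1,3-dipolar cycloaddition of a diazo compound to a thiocarbonyl group: -23.1 kcal/mol, 31%; this step's own class, 208 steps: +8.8 kcal/mol, 53%. A next step of this step's class has 3 points to allow for around the class's median: eight of ten or more of its steps keep within that.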